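The forecaster could see the structures, the bonds that change, the level and the medium, and it could see no number of the calculation. The step as drawn is `C[CH2:3][C@@H:1](O)[NH:4]O>>O/[N:4]=[CH:1]\O.C[CH3:3]`. In the reactant `C[CH2:3][C@@H:1](O)[NH:4]O`, C1 carries a hydroxyl group, a hydrogen, the nitrogen N4 and an ethyl group joined through C3. N4 carries a second hydroxyl group and the hydrogen H4. On the product side stand `O/[CH:1]=[N:4]\O`, which keeps both hydroxyl groups, and the ethane `C[CH3:3]`. Reading across the arrow, H4 leaves N4 and ends on C3. C3-H4 forms, N4-H4 and C1-C3 break, and C1-N4 rises to a double bond. The four atoms H4, N4, C1 and C3 are those that take part.

The forecaster pictured a four-center fragmentation as the formal reverse of adding an alkane across an imine. The forecaster judged the cyclic array of four atoms to be geometrically awkward and orbitally unfavourable. It reasoned that H4 would have to travel between two atoms held apart by the short C1-N4 bond. It also reasoned that the pi bond would be only partly formed when the sigma bonds were already much weakened. The forecaster expected the two hydroxyl groups to help a little through donation into the incipient double bond. It reasoned that the transition state would borrow some of that stabilisation. The forecaster thought the primary carbon C3 would be a poor acceptor of the migrating hydrogen, and it expected this group to do little to lower the barrier. The forecaster inferred a single figure for the barrier from these considerations. For the geometry, it expected C1-C3 to be stretched beyond a single bond but not yet severed. It expected N4-H4 to be lengthened as the hydrogen came to sit between nitrogen and C3. The forecaster judged both breaking bonds to stand about midway, and it concluded that the transition state would be central.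

The height of the saddle point comes next. Barriers are counted from the minimum at the reactant end of the path; unless something else is named they are given in electronic energy, in the gas phase, at M06-2X/def2-TZVP//B3LYP-D3(BJ)/def2-SVP. In the calculation, keeping the structures of the saddle point and of the minima on both sides as B3LYP-D3(BJ)/def2-SVP gave them, the barrier in electronic energy above the minimum at the reactant end of the path in the gas phase is 87.3 kcal/mol at B3LYP-D3(BJ)/def2-SVP, 91.4 kcal/mol at ωB97M-V/def2-TZVP and 91.8 kcal/mol at M06-2X/def2-TZVP. The blind forecast of 65.0 kcal/mol for the barrier in electronic energy above the minimum at the reactant end of the path at M06-2X/def2-TZVP//B3LYP-D3(BJ)/def2-SVP in the gas phase came out 26.8 kcal/mol too low. The step as a whole carries a reaction energy in electronic energy between the minima at the two ends of the path at M06-2X/def2-TZVP//B3LYP-D3(BJ)/def2-SVP in the gas phase that comes to 1.2 kcal/mol.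

The geometry of the breaking carbon-carbon bond is the next matter. The optimised structures have a C1-C3 distance of 1.54 Å at the reactant end of the path and a C1-C3 distance of 2.14 Å at the transition state. The forecast of 2.15 Å for C1-C3 came out 0.01 Å too long, which counts as a hit. On the nitrogen side, the computed path has an N4-H4 distance of 1.02 Å at the reactant end of the path and an N4-H4 distance of 1.34 Å at the transition state. The forecast of 1.35 Å for N4-H4 came out 0.01 Å too long, which counts as a hit. The new bond to carbon appears with a C3-H4 distance of 1.50 Å and a C3-H4 distance of 1.10 Å at the product end of the path.

The electronic side of the step needs two further measures. By bond order is meant the Wiberg bond order in the IAO basis, by charge the IAO charge, at B3LYP-D3(BJ)/def2-SVP. Along the migration, the computed charges begin with C3 with a charge of -0.26 e at the reactant end of the path and C3 with a charge of -0.46 e at the transition state. Next comes N4 with a charge of -0.25 e at the reactant end of the path, with N4 with a charge of -0.37 e at the transition state. The migrating atom itself appears as H4 with a charge of 0.24 e at the reactant end of the path and H4 with a charge of 0.31 e at the transition state. The central carbon appears as C1 with a charge of 0.20 e at the reactant end of the path and C1 with a charge of 0.29 e at the transition state.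

The saddle point itself carries C3-H4 with a bond order of 0.27, N4-H4 with a bond order of 0.34 and C1-C3 with a bond order of 0.35. The link between carbon and nitrogen appears as C1-N4 with a bond order of 1.14. How far has each bond come? On the forming side, C3-H4 stands at 28% of its change in bond order. On the breaking side, N4-H4 stands at 63% of its change in bond order, and C1-C3 stands at 64% of its change in bond order. The path runs in one stage. On average the three forming and breaking bonds stand at 52% of their change in bond order at the transition state. The blind forecast that the transition state would be central holds: the saddle point is central.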